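On the left of `Cc1ccc([C:4]2=[CH:1][CH2:9][S:8](=O)(=O)[CH2:6]2)cc1>>Cc1ccc([C:4]([CH:1]=[CH2:9])=[CH2:6])cc1.O=[S:8]=O`, the sulfur S8 carries two oxygen atoms and stands between the methylene carbons C9 and C6. As drawn, from left to right, this step is a cheletropic loss of sulfur dioxide from a 3-sulfolene to a diene. The reactant `Cc1ccc([C:4]2=[CH:1][CH2:9][S:8](=O)(=O)[CH2:6]2)cc1` has a five-membered ring with one sulfur atom in it, and that ring carries a phenyl group with a methyl group in the para position. The phenyl group stands on C4, which is doubly bonded to C1 and singly bonded to C6. C1 carries one hydrogen and is singly bonded to C9. The right-hand side holds two separate molecules. One is the open-chain diene `[CH2:9]=[CH:1][C:4](=[CH2:6])c1ccc(C)cc1`, whose carbon chain runs C9, C1, C4, C6 and has a methylene carbon at each end. The other is sulfur dioxide `O=[S:8]=O`, which holds S8 and has no bond to carbon. C9-S8 breaks and C6-S8 breaks. C9-C1 rises to a double bond, C4-C6 rises to a double bond, and C1-C4 drops to a single bond. No bond joins two atoms that were unbonded in the reactant. Each reaction energy is taken between the separate, relaxed molecules of the two sides; all energies are electronic energies in the gas phase; the two levels differ in how the energy is computed, not in the structures: the geometries are those of B3LYP-D3(BJ)/def2-SVP. For this step the calculation gives a reaction energy of 19.0 kcal/mol at M06-2X/def2-TZVP and of 19.1 kcal/mol at ωB97M-V/def2-TZVP; the shift is +0.1 kcal/mol. For this class (493 counted steps), the median shift is +0.8 kcal/mol, with eight of ten between +0.4 kcal/mol and +1.5 kcal/mol; this step is among those counted and lies under that span. As to a further step of the class, add 0.8 kcal/mol to its reaction energy at M06-2X/def2-TZVP to estimate the one at ωB97M-V/def2-TZVP, with a margin of 0.7 kcal/mol, that span's farthest reach from its median; that margin is on the change of level alone. Worked on this step, 19.0 kcal/mol plus 0.8 kcal/mol makes 19.8 kcal/mol; at ωB97M-V/def2-TZVP the calculation gives 19.1 kcal/mol; the two values lie 0.7 kcal/mol apart, inside the margin; since the margin is the span's longer side, a step beyond the end nearer the median can still lie inside it.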